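`C[N+:6](C)([CH2:2][CH3:8])[CH-:7][c:4]1c(F)c(F)c(F)c(F)c1F`

On the ylide carbon C7 sit one hydrogen and a phenyl ring, attached through C4, and that ring carries five fluorine atoms, one on each of its remaining carbons. C7 bears the formal negative charge and is bonded to the positively charged nitrogen N6. Besides C7, N6 holds two methyl groups and an ethyl group, attached through its methylene carbon C2; the neighbouring carbon C8 is the methyl end of that ethyl group and carries H8 among its three hydrogens. The reaction as drawn is `C[N+:6](C)([CH2:2][CH3:8])[CH-:7][c:4]1c(F)c(F)c(F)c(F)c1F>>[CH2:8]=[CH2:2].C[N:6](C)[CH2:7][c:4]1c(F)c(F)c(F)c(F)c1F`. The step drawn here, read from left to right, is an alpha',beta elimination of a free ammonium ylide over five centres, the ylide carbon taking the beta hydrogen, giving an alkene and a tertiary amine. The reactant is one molecule with both formal charges on adjacent atoms, and two molecules stand on the right of the arrow. Two bonds break, C2-N6 and H8-C8, and one forms, H8-C7. H8 passes from C8 to C7, and C8-C2 rises to a double bond. One product is ethene, built from C2 and C8, each of these carbons now holding two hydrogens. The other is the amine, in which N6 and C7 carry no formal charge, N6 has three carbon groups around it, and C7 is a methylene carbon between N6 and C4.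

The barriers told here are electronic energies, all at B3LYP-D3(BJ)/def2-SVP; nothing was optimised in a solvent model: the gas-phase geometries are kept, and the energy in such a model is computed on them as they are; each barrier stands above the reactant at its lowest located minimum. This step's barrier stands at 19.1 kcal/mol in a conductor-like polarizable continuum model of acetonitrile and at 20.2 kcal/mol in the SMD (solvation model based on density) continuum model of acetonitrile, and the shift is +1.1 kcal/mol. Among the steps counted for the class, 35 in all, this change of model moves the barrier by +1.5 kcal/mol in the median; +1.0 kcal/mol to +1.7 kcal/mol covers eight of ten steps; this step, itself counted, lies within that span. Where a further step of this class comes in, to get the barrier in the SMD model of acetonitrile, add 1.5 kcal/mol to the one in the conductor-like model of acetonitrile, plus or minus 0.5 kcal/mol (so far does the span reach from its median); the margin speaks of the shift alone and leaves open whether either model is right. With this step's own numbers the rule reads 19.1 kcal/mol plus 1.5 kcal/mol, or 20.6 kcal/mol; in the SMD model of acetonitrile the calculation finds 20.2 kcal/mol; the gap, 0.4 kcal/mol, lies inside the margin; the barrier in the conductor-like model of acetonitrile, left as it is, lies 1.1 kcal/mol from the value computed in the SMD model of acetonitrile.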